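`CCC[C:3](=[O:2])[CH:7]=[C:9]=[O:8].[CH:5]#[CH:4]>>CCC[c:3]1[o:2][cH:5][cH:4][c:9](=[O:8])[cH:7]1`

`CC(=O)OC[C:3](=[O:2])[CH:7]=[C:9]=[O:8].[CH:5]#[CH:4]>>CC(=O)OC[c:3]1[o:2][cH:5][cH:4][c:9](=[O:8])[cH:7]1`

One class holds both reactions shown: taken from left to right as drawn, either one is a [4+2] cycloaddition of an alpha-oxoketene with an alkyne to a 4H-pyran-4-one.

One group separates the two reactions: the substituent on C3 is propyl in the propyl member and acetoxymethyl in the acetoxymethyl member. The left-hand side of each holds two molecules, the alpha-oxoketene and the alkyne. In the alpha-oxoketene, O2 is doubly bonded to C3, and C3 is joined to C7 of the ketene unit C7, C9, O8. The alkyne has a triple bond between C5 and C4. The right-hand side of each is one molecule, built on a six-membered ring of five carbon atoms and one oxygen atom and bearing a carbonyl group outside the ring. That ring runs through C3, O2, C5, C4, C9 and C7. Two new bonds stand there, O2-C5 and C9-C4. C3-C7 rises to a double bond. O2-C3 drops to a single bond, as does C7-C9, and C5-C4 is a double bond in place of the triple bond. On both sides the changed group stands on C3, an atom whose bonds change, and is attached through a methylene carbon. In the acetoxymethyl member that carbon carries the acetate oxygen; in the propyl member it carries an ethyl chain.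

Lower means further towards the negative; at 1.0 kcal/mol or less apart, two reaction energies are too close to call; right-hand side less left-hand side, taken between the separate, relaxed molecules of the two sides: that is either member's reaction energy; only the medium changes; the reaction energies stay electronic and at B3LYP-D3(BJ)/def2-SVP; the same structures, those optimised in the gas phase, are used in both media.

The propyl member has a reaction energy of -64.9 kcal/mol in the gas phase, the acetoxymethyl member one of -61.4 kcal/mol: the propyl member is lower in reaction energy by 3.5 kcal/mol.

The reaction energies in a conductor-like polarizable continuum model of toluene are -64.1 kcal/mol (the propyl member) and -61.1 kcal/mol (the acetoxymethyl member); the difference comes to 3.0 kcal/mol, and the lower value belongs to the propyl member.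

Subtracting the propyl member's reaction energy from the acetoxymethyl member's gives the energy of a formal exchange: the acetoxymethyl member's reaction forwards, the propyl member's backwards.

Putting the conductor-like model of toluene in place of the gas phase shifts the propyl member's reaction energy by +0.8 kcal/mol and the acetoxymethyl member's by +0.3 kcal/mol: the difference goes from +3.5 kcal/mol to +3.0 kcal/mol, a change of 0.5 kcal/mol.

In this class, where 333 pairs of 229 reactions are counted, one reaction energy shifts by 0.6 kcal/mol and a pair's difference by 0.2 kcal/mol (median sizes); in eight pairs out of ten the difference changes by 0.5 kcal/mol at most; for the 217 pairs that can be ranked in the gas phase, the ranking in the conductor-like model of toluene is the same in 207, reversed in none and too close to call in 10; this pair was itself counted.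

On a further pair from this class, take the difference in the conductor-like model of toluene to be its value in the gas phase: within 0.5 kcal/mol of that value eight times out of ten; of the 217 ranked pairs the ranking survives in 207; for a single reaction energy the median shift is 0.6 kcal/mol, two times the difference's 0.2 kcal/mol or more; what is measured is the change of medium, not the error of the continuum model.

In this pair the difference changes by 0.5 kcal/mol, within the rule's 0.5 kcal/mol; the ranking is the same both times: the propyl member lies lower in the gas phase and in the conductor-like model of toluene.

How often such an estimate holds was counted on some computed cases of the class; for further cases it may hold less often.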